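Bonds to make and break in `Cl[C:1]1=[C:9](c2ccccc2)[O:2][C:10](=[O:6])[C:4]1=[O:8]>>[O+:6]#[C-:10].Cl[C:1]([C:9](c1ccccc1)=[O:2])=[C:4]=[O:8]`: O2-C10 and C10-C4 break, and every other change is a change of order between atoms already joined. As drawn, from left to right, this step is a loss of carbon monoxide from a furan-2,3-dione to an alpha-oxoketene.

Now the atoms of the starting ring, `Cl[C:1]1=[C:9](c2ccccc2)[O:2][C:10](=[O:6])[C:4]1=[O:8]`. It has five members, in the order C1, C9, O2, C10, C4, and back to C1. C1 and C9 carry the ring's carbon-carbon double bond. C1 bears the chlorine and C9 bears the phenyl group. O2 is the ring oxygen, bonded to C9 and to C10. C10 is a carbonyl carbon with O6 as its oxygen, and it is bonded to O2 and to C4. C4 is the other carbonyl carbon, with O8 as its oxygen, and it is bonded to C10 and to C1. The two carbonyl groups are therefore neighbours in the ring, joined by C10-C4.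

Cut O2-C10 and C10-C4, and C10 has O6 as its one remaining partner. That pair is the product `[C-:10]#[O+:6]`, carbon monoxide, and C10-O6 goes from the double bond of the ring carbonyl to the triple bond drawn in the product. C10 is the one ring atom that leaves; the four others, C1, C4, C9 and O2, stay in one open chain, `Cl[C:1]([C:9](c1ccccc1)=[O:2])=[C:4]=[O:8]`. In that chain O2 has C9 as its one partner, where the ring gave it two. O2-C9 rises to a double bond, the ketone carbonyl of the product, with the phenyl group on C9. C1-C9 drops to a single bond. C4-C1 rises to a double bond, and C1, C4 and O8 make up the ketene unit, with the chlorine on C1. C4 now has two partners, C1 and O8, where the ring gave it three. C4-O8 is drawn as a double bond on both sides of the arrow. The chlorine stays on C1 and the phenyl group stays on C9 throughout. Counting the drawn structures, one molecule goes in and two come out.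

Counted from the minimum at the reactant end of the path, the energies are electronic, at B3LYP-D3(BJ)/def2-SVP in the gas phase; how far a bond has come is measured by the share made of its change in Wiberg bond order from end to end of the path. 35.5 kcal/mol is the barrier, +26.1 kcal/mol the reaction energy. The saddle point in numbers: O2-C10 2.16 Å (bond order 0.19) and C10-C4 2.15 Å (bond order 0.30). There the two breaking bonds have come 74% of their way on the mean; in its class, 158 steps computed alike, the median is 69% and eight of ten lie between 65% and 74%: this step lies at the upper edge of that span, within a point of its end. These steps split at their median reaction energy, +18.8 kcal/mol: the less uphill half has its saddle points at a median of 67%, the other half at 72%: in this class the bonds have come less far at the saddle points of the less uphill steps; this step is of the more uphill half. Beside two other classes computed alike, from the most downhill on, each with its median reaction energy and the median of how far the bonds have come at its saddle points: 165 steps of the kind a Curtius rearrangement: -47.7 kcal/mol, 35%; 43 steps of the kind a 4 pi electrocyclic ring closure of a pentadienyl cation: -19.5 kcal/mol, 29%; this step's own class, 158 steps: +18.8 kcal/mol, 69%. In 78 of every 100 steps of this step's class the bond that stands in O2-C10's place is further along at the saddle point than the one in C10-C4's, in 0 the other way round; in 22 the two are level or no call can be made; in this step O2-C10 is the further along. In this step's class the bonds have come within 5 points of the class's median in eight of ten or more of the steps: so much to allow for on a next step of the class; less far the less uphill that next step is. This step's reaction energy is better taken from ωB97M-V/def2-TZVP, which on the same geometries gives +18.6 kcal/mol. At ωB97M-V/def2-TZVP the median reaction energy for this step's class would be about +12 kcal/mol in place of +18.8 kcal/mol. At ωB97M-V/def2-TZVP the median reaction energy for the Curtius rearrangement would be about -56 kcal/mol in place of -47.7 kcal/mol.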